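`c1(Br)[c:8]([cH:1]cc(C)c1)[NH:3][C:5](=[O:2])[CH2:7][O:6]c1ccc(cc1)CC`

The bond we watch is C5-N3, the link between the carbonyl carbon and the nitrogen that carries H3 and the ring carbon C8. We draw the whole molecule on the board: `c1(Br)[c:8]([cH:1]cc(C)c1)[NH:3][C:5](=[O:2])[CH2:7][O:6]c1ccc(cc1)CC`. The step is a turn around the carbon-nitrogen bond in an N-aryl amide. C5 also holds the methylene C7, which leads through the ether oxygen O6 to a second ring, and a bromine sits on the ring next to C8. Both geometries and energies rest on the neural network potential OrbMol v2.

A forecaster saw the drawing, the kind of step and a note on the starting form, and no number. The forecaster began from the usual amide arrangement, with C8 on the side of O2 and H3 pointing the same way as C7, where H3 could touch O6 and the bromine while the hydrogen on C1 tucked against O2. Turning about C5-N3 broke the overlap of the nitrogen lone pair with the carbonyl, the forecaster reasoned, but part of that lone pair already leaked into the ring, which weakened the double-bond character compared with an alkyl amide. The lost contact between H3 and O6 was taken to push the barrier up a little, and the aryl conjugation to pull it down. In the end form H3 lay beside O2 with no attraction, and the ring, helped by the bromine, had to twist out of plane at a cost in conjugation and in the contact with O2, so the end form was placed above the start. The forecaster also allowed that O6 and O2 might repel each other, although the arm could rotate to relieve this. At the saddle point the axis was thought to lose its partial double bond and stretch, with nitrogen pyramidal.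

The zero is the starting minimum, in gas-phase electronic energy. We find a climb of 17.6 kcal/mol to the saddle point. The path began from one starting conformer. The guess for the barrier, 17.5 kcal/mol, was 0.1 kcal/mol too low. The second minimum sits 4.4 kcal/mol above the first, which leaves a barrier of 13.2 kcal/mol for the way back. For end minus start the guess came to 6.0 kcal/mol, 1.6 kcal/mol too high. OrbMol v2 approximates ωB97M-V with def2-TZVPD.

Now we follow the atoms along the path. In the first minimum C8 stands on the side of O2, and in the second minimum H3 does. At the saddle point the dihedral angle O2-C5-N3-H3 comes to 119°; it is about 175° in the first minimum and about 10° in the second minimum, and the dihedral angle O2-C5-N3-C8 goes from about 10° in the first minimum to -112° at the transition state and to about -175° in the second minimum. At the transition state both groups on N3 lean away from O2, one on each face of the carbonyl plane. C5-N3 is 1.36 Å in the first minimum, 1.43 Å at the transition state and 1.36 Å in the second minimum. For the axis at the transition state the guess, 1.43 Å, equals what was computed. The sum of the three bond angles at N3 reads about 340° at the transition state, against 359° in the first minimum and 360° in the second minimum. C5-O2 reads 1.20 Å in the transition structure, against 1.21 Å in the first minimum and 1.22 Å in the second minimum, and C5-C7 is 1.53 Å at all three points. In the first minimum H3···O6 is 2.2 Å, at the saddle point 2.7 Å, in the second minimum 3.8 Å. N3-C8 turns as well on the way: the departure from flat about N3-C8 runs from about 30° through about 40° in the transition state to about 55°. Only one of the two ways over the top was followed.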